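On seeing `C=C[C:4]1([O:5]O)[O:3][C:1]1(C)O` and `C=C[C:4](=[O:3])[C:1](C)(O)[O:5]O`, the forecaster thought of a shift of the hydroperoxy group from one ring carbon to its neighbour while the three-membered ring opens. The drawn structures say what has to happen. C1, C4 and O3 make up the three-membered ring. C1 bears a methyl group and a hydroxyl group. C4 bears the vinyl group and the hydroperoxy group, attached through O5. On the way to the product C1-O3 breaks, C4-O5 breaks, and C1-O5 forms. O3 stays on C4 as the oxygen of a ketone next to the vinyl group. The reacting atoms C1, O3, C4 and O5 form a ring of four atoms at the transition state.

The forecaster reasoned that the hydroxyl group on C1 would steady positive character on that carbon as the ring bond to O3 gives way. It reasoned that the ring opening should therefore run in front and that the migration of O5 should come after it. The migrating oxygen was expected to bridge both carbons at the saddle point, and it was expected to stay somewhat closer to its old partner C4 than to its new partner C1. The forecaster argued that such a shift of oxygen would need charge separation, which should cost energy where no medium helps. With the old bond stretched and the new one still long, the forecaster judged that the transition state would look like neither end of the path.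

The geometry comes first. At the start the migrating oxygen is bound normally, and the calculation gives C4-O5 at 1.41 Å at the reactant end of the path. At the saddle point the same bond appears as C4-O5 at 1.63 Å at the transition state. On this distance, the forecast of 1.90 Å for C4-O5 is 0.27 Å longer than the calculated value. The bond that O5 is to make with the other carbon is found as C1-O5 at 2.25 Å. On this contact, the forecast of 2.10 Å for C1-O5 is 0.15 Å shorter than the calculated value and counts as a hit. The ring bond that opens is found as C1-O3 at 2.24 Å, and C1-O5 at the transition state, 2.25 Å, and C1-O3, 2.24 Å, are about the same.

How far has each bond come by then? For this question by bond order is meant the Wiberg bond order in the IAO basis, by charge the IAO charge, at B3LYP-D3(BJ)/def2-SVP. For the ring bond, C1-O3 has covered 81% of the way to its product bond order at the transition state. For the bond that releases the hydroperoxy group, C4-O5 has covered 37% of the way to its product bond order. For the new bond, C1-O5 has covered 14% of the way to its product bond order. The carbonyl group that is taking shape shows a C4-O3 bond order of 1.36. The motion across the saddle point is described by a single imaginary frequency of 335i cm-1, and within that mode C4-O5 makes up 73% of the stretching of the three forming and breaking bonds in the imaginary mode. Averaged over the set, the three forming and breaking bonds have made 44% of their change in bond order on average at the transition state. On the place of the saddle point along the path, the blind forecast that the transition state would be central holds: the saddle point is central.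

The charges tell where the electrons go as the ring opens. The calculation gives a charge of -0.41 e on O3 at the reactant end of the path and a charge of -0.59 e on O3 at the transition state. The carbon that O3 leaves carries a charge of 0.37 e on C1 at the reactant end of the path and a charge of 0.40 e on C1 at the transition state.

What remains is the height of the climb. For the energies, barriers are counted from the minimum at the reactant end of the path; unless something else is named they are given in electronic energy, in the gas phase, at ωB97M-V/def2-TZVP//B3LYP-D3(BJ)/def2-SVP. The rearrangement ends with a reaction energy in electronic energy between the minima at the two ends of the path at ωB97M-V/def2-TZVP//B3LYP-D3(BJ)/def2-SVP in the gas phase that comes to -22.0 kcal/mol. To reach the four-membered saddle point the calculation gives a barrier in electronic energy above the minimum at the reactant end of the path at ωB97M-V/def2-TZVP//B3LYP-D3(BJ)/def2-SVP in the gas phase that comes to 35.7 kcal/mol. On this energy, the blind forecast of 28.0 kcal/mol for the barrier in electronic energy above the minimum at the reactant end of the path at ωB97M-V/def2-TZVP//B3LYP-D3(BJ)/def2-SVP in the gas phase lies 7.7 kcal/mol under the calculated value.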